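`CCC(=O)c1ccccc1-[c:2]1[n:8][n:1][n:6](C)[n:9]1`

The tetrazole ring of the reactant carries two substituents, both on reacting atoms. C2, the one carbon of that ring, bears an aryl group, and N6 bears a methyl group. The aryl group is a benzene ring with a propanoyl group on the ring carbon next to the one attached to C2, which places a ketone carbonyl, with its ethyl group, beside the tetrazole. N8, N1 and N9 bear no substituent. The step is written `CCC(=O)c1ccccc1-[c:2]1[n:8][n:1][n:6](C)[n:9]1>>CCC(=O)c1ccccc1[C:2]#[N+:9][N-:6]C.[N:8]#[N:1]`. The step drawn here, read from left to right, is a loss of dinitrogen from a 2,5-disubstituted tetrazole to a nitrile imine.

Read around the tetrazole, the atoms run C2, N8, N1, N6, N9 and back to C2: five ring atoms, one carbon and four nitrogens. N8 and N1 are neighbours, and they are the pair that departs as dinitrogen. Each of them is attached to the remainder of the ring on one side: N8 to C2, and N1 to N6. Two bonds therefore have to go. C2-N8 breaks. N6-N1 breaks. The step makes no new connection between atoms: the ring opens and two molecules separate. The three atoms left behind, C2, N9 and N6, stay linked as an open chain, which runs from the aryl group through C2 and N9 to N6 and its methyl group. C2-N9, a ring bond in the reactant, is drawn as a triple bond in the nitrile imine. N9 carries a formal positive charge there and N6 a formal negative charge, and the molecule as a whole is neutral. N1-N8, also a ring bond in the reactant, is the triple bond of dinitrogen. The substituents travel unchanged: the aryl group with its propanoyl group stays on C2, and the methyl group stays on N6. The ketone carbonyl appears in the same form on both sides of the drawn step, and the benzene ring is the one ring left in the nitrile imine.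

Energies are electronic, at B3LYP-D3(BJ)/def2-SVP in the gas phase, counted from the minimum at the reactant end of the path; how far a bond has come means the share made of its change in Wiberg bond order between the path's two ends. 43.3 kcal/mol is the barrier, +17.6 kcal/mol the reaction energy. The saddle point in numbers: C2-N8 1.81 Å (bond order 0.53) and N6-N1 2.13 Å (bond order 0.34). There the two breaking bonds have come 67% of their way on the mean; in its class, 215 steps computed alike, the median is 68% and eight of ten lie between 67% and 70%: this step lies at the lower edge of that span, within a point of its end. Halved at the median of their reaction energies, +18.9 kcal/mol, these steps show a median of 68% at the saddle points of the less uphill half and of 68% in the other half: within a point of each other: in this class the two halves do not part; this step is of the less uphill half. Its class beside two others computed alike, in the order of their median reaction energies; each gives that median and the median of how far the bonds have come at the saddle points: 74 steps of the kind an oxidation of a sulfide or thiophene at sulfur by a peracid: -41.7 kcal/mol, 26%; 55 steps of the kind a 4 pi electrocyclic ring closure of a pentadienyl cation: -19.9 kcal/mol, 29%; this step's own class, 215 steps: +18.9 kcal/mol, 68%. Within 2 points of the median of this step's class: there lie eight of ten or more of its steps, and so much a next step of the class has to allow for. At the more reliable ωB97M-V/def2-TZVP the median reaction energy for the oxidation of a sulfide or thiophene at sulfur by a peracid would be about -52 kcal/mol in place of -41.7 kcal/mol.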